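Bonds to track in `COC(=O)[C:4]1=[C:3](F)[CH2:6][C:9](=[O:8])[CH2:1]1>>COC(=O)[C:4]([C:3](F)=[CH2:6])=[CH2:1].[C-:9]#[O+:8]`: C6-C9 breaks and C1-C9 breaks, C6-C3 rises to a double bond, C4-C1 rises to a double bond, C3-C4 drops to a single bond, and C9-O8 goes from the double bond of the ketone to the triple bond drawn for carbon monoxide. So two bonds break, four change order, and no pair of atoms that was apart gets joined.

The step drawn here, read from left to right, is a cheletropic loss of carbon monoxide from a cyclic ketone to a diene.

Reading the left side, `COC(=O)[C:4]1=[C:3](F)[CH2:6][C:9](=[O:8])[CH2:1]1`, atom by atom: the ring is five-membered, running C4, C3, C6, C9, C1 and back to C4. C3 carries the fluorine, C4 carries the ester group, and the ring double bond joins those two carbons. C9 is the carbonyl carbon, with O8 on it, and its two ring neighbours are the methylene carbons C6 and C1. The two bonds to break differ as drawn: C6 is attached to C3, the fluorine carbon, and C1 is attached to C4, the ester carbon.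

On the right stand the diene `[CH2:6]=[C:3](F)[C:4](=[CH2:1])C(=O)OC` and carbon monoxide `[C-:9]#[O+:8]`. C9 and O8 leave as that small molecule, and the ring is gone. The four carbons C1, C4, C3 and C6 run in that order as the diene backbone, with a double bond at each end of the chain and the ester group and fluorine still on their original carbons.

Open points, to settle along the path. How high is the barrier? Where does the transition state lie? Do C6-C9 and C1-C9 change together or one after the other? And where does the far side of the reaction stand in energy against the reactant?

Conventions for these notes: what follows is electronic energy at B3LYP-D3(BJ)/def2-SVP in the gas phase wherever nothing else is named, with each barrier counted from the minimum at the reactant end of the path. Also, by bond order is meant the Wiberg bond order in the IAO basis.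

What to look at is C9 and its two ring bonds. At 49% of the stretch of the path in which the bonds change the electronic energy at B3LYP-D3(BJ)/def2-SVP in the gas phase is 51.3 kcal/mol above the minimum at the reactant end of the path, with C6-C9 at 2.37 Å (bond order 0.38), C1-C9 at 1.72 Å (0.76).

Now the sequence of the two cleavages. Along the path C6-C9 changes before C1-C9. Bond by bond, C6-C9 is half changed at 41% of the stretch of the path in which the bonds change, and C1-C9 is half changed at 62% of that stretch. As for the profile, the path runs in one stage.

Next, the top of the path. The transition state comes at 60% of the stretch of the path in which the bonds change, and judged by how far the bond changes have come, the transition state is central. In the calculation the climb comes out as a barrier in electronic energy above the minimum at the reactant end of the path at B3LYP-D3(BJ)/def2-SVP in the gas phase that comes to 54.1 kcal/mol. Beside it stands a barrier in electronic energy above the minimum at the reactant end of the path at ωB97M-V/def2-TZVP//B3LYP-D3(BJ)/def2-SVP in the gas phase that comes to 56.1 kcal/mol.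

Past the top, look at the same two ring bonds again. At 99% of the stretch of the path in which the bonds change the electronic energy at B3LYP-D3(BJ)/def2-SVP in the gas phase is 38.8 kcal/mol above the minimum at the reactant end of the path, with C6-C9 at 2.86 Å (bond order 0.04), C1-C9 at 2.55 Å (0.07).

The point at 99% of that stretch is not the path's end: its energy stands 9.4 kcal/mol above the minimum at the product end of the path. The calculation gives a 29.4 kcal/mol reaction energy in electronic energy between the minima at the two ends of the path at B3LYP-D3(BJ)/def2-SVP in the gas phase. With the geometries unchanged, a better level, ωB97M-V/def2-TZVP, gives this step a reaction energy of +24.2 kcal/mol.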